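Which bonds change when this sulfur compound meets the alkyne, and how high is the barrier of that step?

Take it from the drawing, `COC(OC)/[C:2](C)=[S+:1]/[O-:6].CC(=O)[C:5]#[CH:9]>>COC(OC)[C@:2]1(C)[S:1][O:6][C:5](C(C)=O)=[CH:9]1`. In the first partner, C2 carries a methyl group and a dimethoxymethyl group, which is a carbon with two methoxy groups on it, and C2 stands in a double bond to S1. S1 bears a formal plus charge, and O6, bonded to S1, bears a formal minus charge. So this partner offers a chain of three atoms, C2, S1 and O6, with a carbon at one end and an oxygen at the other. The second partner is a terminal alkyne: C9 carries one hydrogen, and C5 carries the acetyl group.

Now read the product side. C2 is bonded to C9, and O6 is bonded to C5. The carbon end of the chain has met the hydrogen-bearing alkyne carbon, and the oxygen end has met the acetyl-bearing one. Two bonds form in this step, C2-C9 and O6-C5. C2-S1 drops to a single bond. C9-C5 is a triple bond in the alkyne and a double bond in the product. The drawn product bears no formal charges on S1 and O6. Its ring has five members: C2, S1, O6, C5 and C9. C2 now carries four different groups, the methyl group, the dimethoxymethyl group, S1 and C9, and it is a stereocentre. At the saddle point the reacting atoms form a ring of five atoms.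

Now the barrier of this step.

Each number in a solvent rests on single points at the gas-phase geometries, in electronic energy at B3LYP-D3(BJ)/def2-SVP, and is set against the gas phase; the barrier is counted from the complex of the two partners; up to 0.5 kcal/mol counts as about the same. For this step the calculation gives a barrier of 15.6 kcal/mol in the gas phase. For acetonitrile, the conductor-like model raises the barrier by 0.8 kcal/mol; SMD raises it by 0.4 kcal/mol: the second counts as about the same as in the gas phase. C9 keeps its hydrogen in the product. For toluene, the conductor-like model raises the barrier by 0.5 kcal/mol; SMD raises it by 0.1 kcal/mol: both count as about the same as in the gas phase. C5 keeps its acetyl group in the product. Acetonitrile and toluene leave the barrier about where the other does, 0.3 kcal/mol apart, both in the conductor-like model. By charge is meant the IAO charge. The labelled atoms are S1, C2, O6, C5 and C9 of the drawing, where C2-C9 and O6-C5 form, C2-S1 drops to a single bond and C9-C5 goes from a triple to a double bond. The labelled atoms bear 0.38 e less charge, whatever its sign, at the transition state than at the reactant end of the path. In every 100 steps computed alike whose labelled atoms bear over 0.10 e less charge, signs aside, at the transition state, acetonitrile in the conductor-like model lowers the barrier in 31, raises it in 33 and leaves it about the same in 36: this step belongs to the 33 with the higher barrier; in SMD acetonitrile leaves this step's barrier about the same. This step's gas-phase barrier is better taken from ωB97M-V/def2-TZVP, which on the same geometries gives 23.2 kcal/mol.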